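Let us start with what stands on the board. The first molecule, `CC(=O)[N-:7][N+:3](C)=[CH2:8]`, has a methylene end C8 doubly bonded to N3, which carries a methyl group and the formal positive charge. Next to N3 sits N7 with the formal negative charge and an acetyl group. The second molecule, `CC(=O)N[CH:9]=[CH2:1]`, is an alkene whose C9 bears an acetamido nitrogen, while C1 is a bare methylene end. In the product `CC(=O)N[C@H:9]1[CH2:8][N:3](C)[N:7](C(C)=O)[CH2:1]1` a ring of five atoms is drawn. C8-C9 forms and N7-C1 forms. C8-N3 drops to a single bond, and C9-C1 drops to a single bond as well. The calculated saddle point has the endo shape.

What would someone say who has only these drawings? The forecaster reasoned that the acetyl group on N7 stabilises the charged partner by spreading its negative charge onto the carbonyl oxygen. It reasoned that bending such a stabilised array toward the saddle point should cost energy, so the barrier should come out moderate. For the reaction energy, the forecaster argued that trading two pi bonds for two sigma bonds should release plenty of energy. It thought that the lost delocalisation of the acylated partner would trim that release.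

Now we need a convention: unless something else is named, an energy here is an electronic energy at ωB97M-V/def2-TZVP on geometries from B3LYP-D3(BJ)/def2-SVP in the gas phase, and a barrier is counted from the separated molecules. For this saddle point we write down a barrier of 13.2 kcal/mol in electronic energy above the separated molecules at ωB97M-V/def2-TZVP//B3LYP-D3(BJ)/def2-SVP in the gas phase. On the climb: the blind forecast of 14.0 kcal/mol for the barrier in electronic energy above the separated molecules at ωB97M-V/def2-TZVP//B3LYP-D3(BJ)/def2-SVP in the gas phase lies 0.8 kcal/mol over the calculated value and counts as a hit. The far side of the step lies at a -46.0 kcal/mol reaction energy in electronic energy between the separate, relaxed molecules of the two sides at ωB97M-V/def2-TZVP//B3LYP-D3(BJ)/def2-SVP in the gas phase. The blind forecast of -33.0 kcal/mol for the reaction energy in electronic energy between the separate, relaxed molecules of the two sides at ωB97M-V/def2-TZVP//B3LYP-D3(BJ)/def2-SVP in the gas phase lies 13.0 kcal/mol over the calculated value.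

That same saddle point carries other labels, so we walk through the kinds of energy. As the next entry we have a barrier of 14.6 kcal/mol in electronic energy with zero-point energy above the separated molecules at ωB97M-V/def2-TZVP//B3LYP-D3(BJ)/def2-SVP in the gas phase. Then comes a barrier of 14.0 kcal/mol in enthalpy above the separated molecules at ωB97M-V/def2-TZVP//B3LYP-D3(BJ)/def2-SVP in the gas phase. The free energy of activation is the difference in free energy between the saddle point and the starting molecules, with the thermal and entropic terms of both included at a chosen temperature and standard state. For our step that means a barrier of 28.2 kcal/mol in free energy (harmonic, 1 atm) above the separated molecules at ωB97M-V/def2-TZVP//B3LYP-D3(BJ)/def2-SVP in the gas phase. Treating the low modes differently, we get a barrier of 28.7 kcal/mol in free energy (low modes after Grimme, 1 atm) above the separated molecules at ωB97M-V/def2-TZVP//B3LYP-D3(BJ)/def2-SVP in the gas phase.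

Next we keep the geometries and change the level: with the saddle point and the minima on both sides kept as optimised at B3LYP-D3(BJ)/def2-SVP, the barrier in electronic energy above the separated molecules in the gas phase comes to 7.9 kcal/mol at B3LYP-D3(BJ)/def2-SVP, 17.5 kcal/mol at B3LYP/6-31G(d), 7.7 kcal/mol at B3LYP-D3(BJ)/6-31G(d), 10.4 kcal/mol at ωB97X-D/def2-SVP and 13.2 kcal/mol at ωB97M-V/def2-TZVP. Against the geometry's own level, going from B3LYP-D3(BJ)/def2-SVP to B3LYP/6-31G(d)//B3LYP-D3(BJ)/def2-SVP, in electronic energy in the gas phase, raises the barrier, counted from the separated molecules, by 9.5 kcal/mol. Likewise, going from B3LYP-D3(BJ)/def2-SVP to ωB97X-D/def2-SVP//B3LYP-D3(BJ)/def2-SVP, in electronic energy in the gas phase, raises the barrier, counted from the separated molecules, by 2.5 kcal/mol.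

We end on the other standard state, where the board shows a barrier of 26.8 kcal/mol in free energy (low modes after Grimme, 1 M) above the separated molecules at ωB97M-V/def2-TZVP//B3LYP-D3(BJ)/def2-SVP in the gas phase.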